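In `[CH2:8]=[CH:4][CH2:2][O:6][C:3](=[S:1])Sc1ccc(Br)cc1`, C3 carries S1 by a double bond, O6 by a single bond, and a second sulfur that bears the bromophenyl ring. O6 bears the methylene carbon C2. C2 is joined to C4, which is double-bonded to the terminal methylene C8. The reaction as drawn is `Brc1ccc(S[C:3]([O:6][CH2:2][CH:4]=[CH2:8])=[S:1])cc1>>Brc1ccc(S[C:3](=[O:6])[S:1][CH2:8][CH:4]=[CH2:2])cc1`.

The step drawn here, read from left to right, is a concerted [3,3] rearrangement of an O-allylic thiono compound to the S-allylic thiolo compound. In the same step S1-C8 forms, O6-C2 breaks, C3-O6 rises to a double bond, S1-C3 drops to a single bond, C2-C4 rises to a double bond and C4-C8 drops to a single bond. The reacting atoms form a ring of six atoms at the transition state, in the chair shape.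

From the structures one would expect a weak thiocarbonyl bond to give way to a much stronger carbonyl bond. The forecaster reasoned that this carbonyl gain would outweigh the exchange of a carbon-oxygen single bond for a carbon-sulfur single bond, so the step should be clearly downhill. The forecaster thought that the soft and polarizable S1 would reach the allylic terminus easily. The forecaster argued that the allylic carbon-oxygen bond should already be somewhat weakened by thiocarbonyl conjugation.

To put a figure on the barrier, a convention is needed. Unless something else is named, an energy here is an electronic energy at ωB97M-V/def2-TZVP on geometries from B3LYP-D3(BJ)/def2-SVP in the gas phase, and a barrier is counted from the reactant at its lowest located minimum. For the saddle point of this step the calculation gives a 31.0 kcal/mol barrier in electronic energy above the reactant at its lowest located minimum at ωB97M-V/def2-TZVP//B3LYP-D3(BJ)/def2-SVP in the gas phase. Concerning the height of that barrier, the blind forecast of 27.0 kcal/mol for the barrier in electronic energy above the reactant at its lowest located minimum at ωB97M-V/def2-TZVP//B3LYP-D3(BJ)/def2-SVP in the gas phase came out 4.0 kcal/mol too low.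

The count can also begin on the path itself, where the same saddle point carries a 23.9 kcal/mol barrier in electronic energy above the minimum at the reactant end of the path at ωB97M-V/def2-TZVP//B3LYP-D3(BJ)/def2-SVP in the gas phase.

The same geometries can be taken to other levels. The barrier in electronic energy above the reactant at its lowest located minimum in the gas phase, always with the saddle point and the minima on both sides as optimised at B3LYP-D3(BJ)/def2-SVP, comes to 26.4 kcal/mol at B3LYP-D3(BJ)/def2-SVP, 24.6 kcal/mol at B3LYP-D3(BJ)/6-31G(d), 29.7 kcal/mol at PBE0-D3(BJ)/def2-SVP, 28.0 kcal/mol at PBE0-D3(BJ)/def2-TZVP and 31.0 kcal/mol at ωB97M-V/def2-TZVP. Against the level that supplied the geometries, going from B3LYP-D3(BJ)/def2-SVP to B3LYP-D3(BJ)/6-31G(d)//B3LYP-D3(BJ)/def2-SVP, in electronic energy in the gas phase, lowers the barrier, counted from the reactant at its lowest located minimum, by 1.8 kcal/mol. Next, going from B3LYP-D3(BJ)/def2-SVP to PBE0-D3(BJ)/def2-SVP//B3LYP-D3(BJ)/def2-SVP, in electronic energy in the gas phase, raises the barrier, counted from the reactant at its lowest located minimum, by 3.3 kcal/mol, and going from B3LYP-D3(BJ)/def2-SVP to PBE0-D3(BJ)/def2-TZVP//B3LYP-D3(BJ)/def2-SVP, in electronic energy in the gas phase, raises the barrier, counted from the reactant at its lowest located minimum, by 1.6 kcal/mol.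

Continuum models of two solvents come last. Going from the gas phase to a conductor-like polarizable continuum model of acetonitrile at B3LYP-D3(BJ)/def2-SVP, in electronic energy, lowers the barrier, counted from the reactant at its lowest located minimum, by 2.4 kcal/mol, and going from the gas phase to the SMD (solvation model based on density) continuum model of acetonitrile at B3LYP-D3(BJ)/def2-SVP, in electronic energy, lowers the barrier, counted from the reactant at its lowest located minimum, by 2.4 kcal/mol. In the second solvent, going from the gas phase to a conductor-like polarizable continuum model of toluene at B3LYP-D3(BJ)/def2-SVP, in electronic energy, lowers the barrier, counted from the reactant at its lowest located minimum, by 1.3 kcal/mol, and going from the gas phase to the SMD (solvation model based on density) continuum model of toluene at B3LYP-D3(BJ)/def2-SVP, in electronic energy, lowers the barrier, counted from the reactant at its lowest located minimum, by 1.2 kcal/mol.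

The step leads to `C=CCSC(=O)Sc1ccc(Br)cc1`. The path closes with a -12.6 kcal/mol reaction energy in electronic energy between the minima at the two ends of the path at B3LYP-D3(BJ)/def2-SVP in the gas phase. The step also carries a -13.1 kcal/mol reaction energy in electronic energy between the minima at the two ends of the path at ωB97M-V/def2-TZVP//B3LYP-D3(BJ)/def2-SVP in the gas phase. The last count gives a -13.1 kcal/mol reaction energy in electronic energy between the separate, relaxed molecules of the two sides at ωB97M-V/def2-TZVP//B3LYP-D3(BJ)/def2-SVP in the gas phase. The blind forecast of -13.0 kcal/mol for the reaction energy in electronic energy between the separate, relaxed molecules of the two sides at ωB97M-V/def2-TZVP//B3LYP-D3(BJ)/def2-SVP in the gas phase came out 0.1 kcal/mol too high, which counts as a hit.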